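`C[CH:1]=[O:2].N/[N:9]=[CH:7]\N`

The bonds to be made and broken run between the atoms labelled C1, O2, C7 and N9 in `C[CH:1]=[O:2].N/[N:9]=[CH:7]\N>>C[CH:1]1[O:2][CH:7](N)[N:9]1N`. Sorted by what happens to the bonds, this step stands with steps that start from two molecules, from a public data set, recomputed alike, in which likewise a carbon-nitrogen bond forms, a carbon-oxygen bond forms, a carbon-nitrogen double bond becomes a single bond and a carbon-oxygen double bond becomes a single bond. Of a structure only the changing bonds, and which of them have an atom in common, decide on membership; 9 non-hydrogen atoms is the largest member's size. The molecule on the left is acetaldehyde: C1 is its carbonyl carbon, with a methyl group and a hydrogen on it, and O2 is its carbonyl oxygen, which carries nothing else. The partner is a formamidine with an added amino group. Its carbon, C7, bears a hydrogen and an amino group and is double-bonded to N9, and N9 bears an amino group of its own. C1-N9 forms, joining the aldehyde carbon to that nitrogen. O2-C7 forms, joining the carbonyl oxygen to the amidine carbon. C1-O2 drops to a single bond, and C7-N9 drops to a single bond. At the saddle point the reacting atoms make a ring of four atoms. The product is a molecule with a new four-membered ring, in which O2 and N9 stand opposite each other and each links C1 to C7. C1 now bears the methyl group and a hydrogen, C7 an amino group and a hydrogen, and N9 an amino group. Electronic energies in the gas phase, barriers from the separated molecules; both levels on geometries from B3LYP-D3(BJ)/def2-SVP. +0.1 kcal/mol: by so much this step's barrier moves from B3LYP-D3(BJ)/def2-SVP, 24.6 kcal/mol, to ωB97M-V/def2-TZVP, 24.7 kcal/mol. The 88 steps of its class computed alike show +1.0 kcal/mol in the median for that change, eight of ten between -0.4 kcal/mol and +2.4 kcal/mol: this step lies inside that span. A median move of +1.0 kcal/mol is less than the scatter around it: the allowance counts for more than the median; for a next step computed alike expect the barrier at ωB97M-V/def2-TZVP within 1.4 kcal/mol of its barrier at B3LYP-D3(BJ)/def2-SVP plus the class's median: eight of ten or more of the counted steps lay inside. Left as it stands, this step's 24.6 kcal/mol at B3LYP-D3(BJ)/def2-SVP lies 0.1 kcal/mol from its barrier at ωB97M-V/def2-TZVP; the sum with the median, 25.6 kcal/mol, is 0.9 kcal/mol off, within the allowance; for this one step adding the median widens the miss. This step belongs to the 88 steps counted.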